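How high is the barrier in this ring? Turn to the drawing first. `[N:7]1([CH2:2][CH2:5][CH2:8][C@H:1]([O:6]C(=O)c2ccccc2-c2ccccc2)[CH2:3]1)[CH2:4]CCc1ccccc1` Follow the ring from C1 through C3, N7, C2, C5 and C8 and back to C1: C1-C3-N7-C2-C5-C8 is the moving part. What happens here is a piperidine ring moving out of its chair. On C1 you find O6, which leads to an ester carbonyl and a phenyl ring bearing a second phenyl ring; on N7 you find C4, the start of a chain ending in another phenyl ring. O6 on C1 is equatorial and C4 on N7 is equatorial in the starting chair. The energies and coordinates were taken from a neural network potential, OrbMol v2. Which forms does this step join? The ring starts as a chair and ends as a twist-boat. Now hear the blind forecast.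

The forecaster started from the parent carbocycle and pictured the ring atoms passing through a crest shaped like a half-chair, with several ring torsions nearly eclipsed, before relaxing into a twist-boat. Swapping a carbon for nitrogen shortened the bonds around N7, removed an axial hydrogen and let the nitrogen flex, and the forecaster took this to bring the crest a little below the parent's. Both substituents began equatorial, leaving the chair no axial strain to lose. The chain on N7 through C4 was judged a near spectator that stayed pseudo-equatorial, and O6 on C1 was thought to find a pseudo-equatorial place too, with the biaryl ester adding slight gauche crowding along C1-C3 and C1-C8. The remote aromatic rings were assumed to keep roughly the same arrangement, leaving dispersion little say. The forecaster therefore committed to a barrier at the bottom edge of the parent's range and a twist-boat level with the parent's twist form.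

What did the calculation give? Energies are gas-phase electronic energy, counted from the starting form, unless noted. The crest costs you a 9.2 kcal/mol barrier in electronic energy. The barrier comes from one initial conformer. The guess for the barrier in electronic energy, 10.3 kcal/mol, lay 1.1 kcal/mol too high. In the free-energy column you read 10.1 kcal/mol as the free energy of activation at 298 K (Grimme's treatment of low modes). And the twist-boat? Counted from the start, the final form is 4.8 kcal/mol higher in electronic energy. The guess of 5.6 kcal/mol for end minus start in electronic energy turned out 0.8 kcal/mol too high. In free energy at 298 K, end minus start is 5.3 kcal/mol. From there the ring faces a barrier of 4.4 kcal/mol in electronic energy for the way back. The potential mimics ωB97M-V/def2-TZVPD. What does the ring do along the path? The ring's puckering amplitude moves from 0.58 Å through 0.59 Å in the transition structure to 0.77 Å. The sum of the three bond angles at N7 is about 335° in the chair, 330° at the saddle point and about 335° in the twist-boat. The opposite chair lies beyond this step and was not calculated.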